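In `O=[C:7]=[CH2:4]`, C7 bears the oxygen and is doubly bonded to the methylene carbon C4; in `C=C=N[CH:1]=C`, C1 bears the nitrogen, a terminal methylene group and H1, and the nitrogen is itself doubly bonded to a carbon that ends in a second methylene group. The step as drawn is `O=[C:7]=[CH2:4].C=C=N[CH:1]=C>>C=C=N[C:1](=C)[C:7](=O)[CH3:4]`. H1 passes from C1 to C4 and C7 is joined to C1 in the same step: C7-C1 and C4-H1 form, C1-H1 breaks and C4-C7 drops to a single bond, so the product carries an acetyl group on C1. At the saddle point, C1, H1, C4 and C7 form a ring of four atoms. The saddle point and the minima on both sides were optimised at B3LYP-D3(BJ)/def2-SVP, and every other level here is a single point on those geometries. How high is this barrier, and how far does the number differ from level to level? What does the dispersion term contribute to it? What follows is electronic energy at B3LYP-D3(BJ)/def2-SVP in the gas phase wherever nothing else is named, with each barrier counted from the separated molecules. The optimised saddle point carries a 53.0 kcal/mol barrier in electronic energy above the separated molecules at B3LYP-D3(BJ)/def2-SVP in the gas phase. The first single point gives a 58.0 kcal/mol barrier in electronic energy above the separated molecules at B3LYP/def2-SVP//B3LYP-D3(BJ)/def2-SVP in the gas phase. A single point with another functional and another basis set gives a 59.1 kcal/mol barrier in electronic energy above the separated molecules at ωB97M-V/def2-TZVP//B3LYP-D3(BJ)/def2-SVP in the gas phase. Now the shifts, in the same order of levels. The first pair of levels differs in the dispersion term: at B3LYP-D3(BJ)/def2-SVP, in electronic energy, the D3(BJ) dispersion term lowers the barrier, counted from the separated molecules, by 5.0 kcal/mol. For the remaining level, set against B3LYP-D3(BJ)/def2-SVP, ωB97M-V/def2-TZVP//B3LYP-D3(BJ)/def2-SVP raises the barrier, counted from the separated molecules, by 6.1 kcal/mol, both in electronic energy in the gas phase.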